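A: Start with the neighbours of each moving bond. In `c12c(c(n[c:4]([C:1]([N:2]3[CH2:3]CC(C[CH2:5]3)Cc3ccccc3)=[O:6])[nH:7]1)=O)cc(O)cc2`, molecule A, carbonyl carbon C1 carries C4 of a pyrimidinone ring fused to a benzene ring, and N2 sits in a piperidine ring through C3 and C5. C4 lies between a bare ring nitrogen and the ring nitrogen that holds H7.

B: In `c1cc(CNC(=O)[C@H]2N(c3ccc(c(Cl)c3)Cl)C[CH2:11][N:8]([CH2:13]2)[C:10](=[O:9])[C:12]([F:14])(Cl)F)sc1`, molecule B, carbonyl carbon C10 carries C12, which holds F14, another fluorine and a chlorine, and N8 sits in a piperazine ring through C11 and C13.

A: The nitrogen side looks alike in each: a carbonyl on a ring nitrogen flanked by ring methylene carbons. The carbonyl side differs, with a ring carbon beside a hydrogen-bearing nitrogen in molecule A and a halogen-bearing open carbon in molecule B.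

B: The step, each time, is a turn around the carbon-nitrogen bond in a tertiary amide.

A: Where do the geometries and energies come from?

B: Both energies and geometries come from OrbMol v2, which is a neural network potential.

A: What happens around the axis of molecule A?

B: C5 and C3 of molecule A trade places: C5 is on the side of O6 at the start, C3 at the end. C5 and C3 of molecule A are alike in the drawing, so any gap between the ends comes from the shape of the rest. C1-N2 of molecule A reads 1.44 Å at the saddle, against 1.34 Å at the start and 1.34 Å at the end. The distance H7···O6 of molecule A reads 3.7 Å at the saddle point, against 2.1 Å at the start and 2.1 Å at the end. At the transition state the contact H7···N2 of molecule A comes to 2.1 Å; it is 3.7 Å at the start and 3.7 Å at the end. A turn about C1-C4 of molecule A comes with the motion.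

A: And around the axis of molecule B?

B: C11 and C13 of molecule B trade places: C11 is on the side of O9 at the start, C13 at the end. C10-N8 of molecule B moves from 1.35 Å through 1.41 Å in the transition structure to 1.35 Å. The torsion O9-C10-N8-C13 of molecule B is about -165° at the start, 68° at the saddle and about 0° at the end. The dihedral angle O9-C10-N8-C11 of molecule B goes from about -5° at the start to -62° in the transition structure and to about 180° at the end. The angle sum at N8 of molecule B reads about 340° in the transition state, against 358° at the start and 360° at the end. At the saddle point C11 and C13 of molecule B straddle the carbonyl plane and lean toward O9. C10-O9 of molecule B goes from 1.21 Å at the start to 1.20 Å at the transition state and to 1.21 Å at the end. C10-C12 of molecule B turns as well on the way. C10-C12 of molecule B reads 1.55 Å at the saddle, against 1.55 Å at the start and 1.56 Å at the end. The torsion N8-C10-C12-F14 of molecule B is about 165° at the start, -54° at the saddle and about 60° at the end.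

A: The potential was trained to match ωB97M-V with def2-TZVPD.

B: What do the energies read, then?

A: The scale is gas-phase electronic energy, from the starting minimum.

B: The path passes through a saddle point 22.3 kcal/mol above the start for molecule A, and the profile gives a barrier of 16.1 kcal/mol for molecule B.

A: One starting conformer of each molecule was followed.

B: The end of molecule A lies at 0.1 kcal/mol against the start, which counts as level. The step of molecule B ends 1.5 kcal/mol above its start. That leaves 14.6 kcal/mol for the reverse step of molecule B.

A: One transition state was found for each molecule, and others may exist.

B: Now set the saddle points side by side.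

A: The barrier of molecule A is 6.2 kcal/mol higher than that of molecule B.

B: Farther out, molecule A bears a benzyl group on its piperidine ring and a hydroxyl group on its benzene ring, while molecule B bears a dichlorophenyl group on its piperazine ring and a thiophene-bearing amide on a ring carbon.

A: The molecules differ in more than the groups next to the axis.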